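Student: Which bonds does this step have to make and break, and what barrier does it carry?

Tutor: Read the labels on the reacting atoms in `[CH:2]#[N+:8][NH-:3].C1CC1[C:4]#[CH:7]>>C1CC1[c:4]1[nH:3][n:8][cH:2][cH:7]1`: C2-C7 and N3-C4 are the two bonds to be made, and the triple bonds C2-N8 and C7-C4 are the ones that give up bond order. As drawn, from left to right, this step is a 1,3-dipolar cycloaddition of a nitrile imine to an alkyne.

Take the nitrile imine on its own, `[CH:2]#[N+:8][NH-:3]`. It is a chain of three heavy atoms. C2 bears one hydrogen and is joined by a triple bond to N8. N8 carries the formal positive charge and has a single bond to N3, and N3 carries the formal negative charge and one hydrogen. The two ends of this chain, C2 and N3, are the atoms that take up the new bonds.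

Its partner is the alkyne `C1CC1[C:4]#[CH:7]`. C7 is the terminal carbon and bears one hydrogen, C4 bears a cyclopropyl group, and a triple bond joins the two. The three-membered ring hangs on C4 and has none of the bonds that change.

C2 pairs with C7, and N3 pairs with C4. At the saddle point in the calculation, the reacting atoms C2, N8, N3, C4 and C7 form a ring of five atoms.

The product is `C1CC1[c:4]1[nH:3][n:8][cH:2][cH:7]1`, a pyrazole. What is new in it is the five-membered ring closed by C2-C7 and N3-C4. C4 now bears the cyclopropyl group and two ring neighbours, N3 keeps its hydrogen, and both formal charges are gone.

The geometries come from B3LYP-D3(BJ)/def2-SVP; the barriers, electronic energies in the gas phase, count from the separated molecules. This step's barrier reads 6.9 kcal/mol at B3LYP-D3(BJ)/def2-SVP and 9.9 kcal/mol at ωB97M-V/def2-TZVP, a move by +3.0 kcal/mol. In its class, 103 steps computed alike, the same change comes to +3.5 kcal/mol in the median and to between +2.6 kcal/mol and +4.8 kcal/mol in eight of ten: this step lies inside that span. What to allow for on a next step of this class computed alike: 1.3 kcal/mol around the barrier at B3LYP-D3(BJ)/def2-SVP with the class's median added, as in eight of ten or more of these steps. For this step too the sum came within the allowance: 10.4 kcal/mol, 0.5 kcal/mol from its barrier at ωB97M-V/def2-TZVP; with nothing added the two barriers lie 3.0 kcal/mol apart; this step is itself among the 103 steps counted.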